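Start with what hangs on the reacting atoms. In `C[C:5](C)=[N+:7]=[N-:2]` two methyl groups sit on C5, and C5 carries no hydrogen. In `C[N:4]=[CH2:6]` a methyl group sits on N4, and C6 is a methylene end with its two hydrogens. The other side of the arrow is `C[C:5]1(C)[N:7]=[N:2][N:4](C)[CH2:6]1`. The step drawn here, read from left to right, is a 1,3-dipolar cycloaddition of a diazo compound to an imine.

Formal charges as drawn: N7 carries the plus, N2 carries the minus, and the imine has none. The diazo compound brings a chain of three atoms, C5, N7 and N2, with C5 and N2 at its ends. The imine brings two atoms, C6 and N4, joined by a double bond. Each end of the chain pairs with one atom of that double bond: C5 with C6, N2 with N4. Carbon meets carbon and nitrogen meets nitrogen. Two new bonds, then: C5-C6 forms and N2-N4 forms. C5-N7, drawn double in the diazo compound, drops to a single bond. C6-N4 drops to a single bond too. N7 and N2 are drawn with a double bond between them on both sides of the arrow. Every atom of both reactants ends up in the product, and nothing leaves.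

New in the product is a five-membered ring, closed by C5-C6 and N2-N4, with the formal charges gone. C5 now bears its two methyl groups, N7 and C6. N2 now bears N7 and N4, and N4 bears its methyl group, N2 and C6. C6 now bears C5, N4 and its two hydrogens.

Geometries from B3LYP-D3(BJ)/def2-SVP; on them electronic energies in the gas phase, barriers from the separated molecules. The barrier of this step: 11.5 kcal/mol at B3LYP-D3(BJ)/def2-SVP; 13.4 kcal/mol at B3LYP-D3(BJ)/def2-TZVP; the move, +1.9 kcal/mol. The class's own record, 54 steps computed alike: a median move of +3.3 kcal/mol, eight of ten from +2.3 kcal/mol to +4.9 kcal/mol: this step lies under the lower end of that span. For a next step of this class computed alike: add the class's median to the barrier at B3LYP-D3(BJ)/def2-SVP and allow for 1.6 kcal/mol: in eight of ten or more of these steps the sum lay that near the barrier at B3LYP-D3(BJ)/def2-TZVP. For this step the sum is 14.8 kcal/mol and the barrier at B3LYP-D3(BJ)/def2-TZVP 13.4 kcal/mol: 1.4 kcal/mol apart, within the allowance; that allowance is the span's longer side: a step can lie beyond the nearer end of the span and within the allowance; taken as it is, the barrier at B3LYP-D3(BJ)/def2-SVP misses that at B3LYP-D3(BJ)/def2-TZVP by 1.9 kcal/mol; this step is itself among the 54 steps counted.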